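`CC(C)(C)[C@@:1]1(C)[CH:6]=[CH:4][CH2:8][S:9]1(=O)=O`

What can be read off the drawing alone? Start with the reactant, a five-membered ring that holds one sulfur atom and four carbon atoms. C1 is the ring carbon with the substituents: it bears a tert-butyl group and a methyl group, and it is bonded to S9 and to C6. Next to it, C6 and C4 each carry one hydrogen and share the ring's double bond. C8 is a methylene group between C4 and S9, with two hydrogens and no other substituent. S9 bears two oxygens, each drawn with a double bond. The two carbon atoms bonded to sulfur therefore carry different groups: C1 has a tert-butyl and a methyl group, and C8 has hydrogens alone.

Written out with its labels, the step is `CC(C)(C)[C@@:1]1(C)[CH:6]=[CH:4][CH2:8][S:9]1(=O)=O>>CC(C)(C)/[C:1](C)=[CH:6]/[CH:4]=[CH2:8].O=[S:9]=O`.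

The step drawn here, read from left to right, is a cheletropic loss of sulfur dioxide from a 3-sulfolene to a diene.

Reading across the arrow, C1-S9 breaks and C8-S9 breaks, and sulfur leaves with its two oxygens as a separate molecule. C1-C6 rises to a double bond, C4-C8 rises to a double bond, and C6-C4 drops to a single bond. The tert-butyl and methyl groups stay on C1, and C8 becomes the methylene end of the chain.

That much is bookkeeping, and the arrow leaves the rest open. Do the two bonds to sulfur change together, or one after the other? Where on the path does the transition state lie? How high is it? Each of these questions needs a number, and each number needs a convention. The level is B3LYP-D3(BJ)/def2-SVP in the gas phase and the energies are given in electronic energy, unless something else is named; a barrier is counted from the minimum at the reactant end of the path. By bond order is meant the Wiberg bond order in the IAO basis, by charge the IAO charge.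

The distances to watch are those from sulfur to its two carbon neighbours, and a sceptic begins by asking where they stand at a definite point on the climb. At 24% of the stretch of the path in which the bonds change the electronic energy at B3LYP-D3(BJ)/def2-SVP in the gas phase is 11.2 kcal/mol above the minimum at the reactant end of the path, with C1-S9 at 2.19 Å (bond order 0.52), C8-S9 at 1.91 Å (0.69).

A sequence needs each bond followed over the whole stretch. So where does each of the two bonds to sulfur pass the midpoint of its change? C1-S9 reaches half of its change at 42% of the stretch of the path in which the bonds change, and C8-S9 reaches half of its change at 53% of that stretch. Is the path divided into separate stages? The path has a single stage.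

Next comes the position of the top of the climb. Where exactly does it stand? The transition state comes at 53% of the stretch of the path in which the bonds change, and judged by how far the bond changes have come, the transition state is central.

How high is that top, and does the figure survive a change of method? The climb comes out as a 19.7 kcal/mol barrier in electronic energy above the minimum at the reactant end of the path at B3LYP-D3(BJ)/def2-SVP in the gas phase. Beside it stands a 33.1 kcal/mol barrier in electronic energy above the minimum at the reactant end of the path at ωB97M-V/def2-TZVP//B3LYP-D3(BJ)/def2-SVP in the gas phase.

One thing remains to be checked at the top, namely the atoms themselves. How far is sulfur from each of its two carbon neighbours there, and what bond order is left in each link? At 53% of the stretch of the path in which the bonds change the electronic energy at B3LYP-D3(BJ)/def2-SVP in the gas phase is 19.7 kcal/mol above the minimum at the reactant end of the path, with C1-S9 at 2.48 Å (bond order 0.26), C8-S9 at 2.26 Å (0.38). The point at 53% of that stretch is not the path's end: its energy stands 20.7 kcal/mol above the minimum at the product end of the path. The step as a whole has a reaction energy in electronic energy between the minima at the two ends of the path at B3LYP-D3(BJ)/def2-SVP in the gas phase that comes to -1.0 kcal/mol. On the same geometries the more reliable ωB97M-V/def2-TZVP gives this step a reaction energy of +10.9 kcal/mol. In electronic energy the step is therefore uphill, not downhill.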